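Before any energy comes into it, look at what sits on the atoms that react. Take the methyl member, drawn in full: `C/[N+:8]([CH2-:9])=[CH:6]/C.C[C:5]#[C:10]CO>>C[N:8]1[CH2:9][C:10](CO)=[C:5](C)[C@H:6]1C`. The molecule on the left, `[CH2-:9]/[N+:8](C)=[CH:6]\C`, is an azomethine ylide. Its carbon C6 is double-bonded to a positive nitrogen, N8, and carries one hydrogen and a methyl group. N8 also carries a methyl group of its own and a negative methylene end, C9. The other molecule, `C[C:5]#[C:10]CO`, is an alkyne, the same in all four members. Its triple bond runs between C5, which carries a methyl group, and C10, which carries a hydroxymethyl group.

Two bonds form, C6-C5 and C9-C10, and a five-membered ring closes through N8. In the methyl product, `C[C:5]1=[C:10](CO)[CH2:9][N:8](C)[C@@H:6]1C`, C6-N8 drops to a single bond, and the double bond of the ring lies between C5 and C10.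

The members differ only in the group on C6, which sits directly on a reacting atom. Beside methyl stand three others: acetyl in `[CH2-:9]/[N+:8](C)=[CH:6]\[C:4](C)=[O:1]`, ethyl in `[CH2-:9]/[N+:8](C)=[CH:6]\CC` and vinyl in `C=C/[CH:6]=[N+:8](\[CH2-:9])C`. Methyl and ethyl form one pair, with only single bonds running out from C6 into the group. Vinyl and acetyl form the other pair. Each has a double bond in the group, joined by one single bond to the double bond at C6. In vinyl that is a carbon-carbon double bond. In acetyl it is the carbonyl, with C4 as its carbon and O1 as its oxygen. N8, C9 and the alkyne look the same in every drawing.

From these drawings the forecaster reasoned that the barrier would depend mainly on how high the filled orbital of the ylide would lie and on how much stabilisation the ylide would have to give up. The forecaster thought that a methyl group would raise that orbital a little and cost almost nothing at the forming bond, so the methyl member should have the lowest barrier. The forecaster reasoned that ethyl would do the same for the orbital, but its slightly larger size should put it marginally above methyl. The forecaster argued that vinyl would spread the charge of the ylide into its extra double bond and that part of this gain would be lost on the way to the transition state, so the vinyl barrier should stand above both alkyl cases. The forecaster expected the acetyl member to have the highest barrier of the four by a clear margin. Its carbonyl should pull electron density out of the ylide and weaken donation into the alkyne, and it should also steady the starting molecule.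

Now for the calculation. Here the level is ωB97M-V/def2-TZVP//B3LYP-D3(BJ)/def2-SVP in the gas phase, energies are told in electronic energy and a barrier is measured from the separated molecules, save where something else is named. The blind forecast that the barriers would rise in the order the methyl member, the ethyl member, the vinyl member and the acetyl member holds as far as the calculation tells them apart: in rising order of the barrier in electronic energy above the separated molecules at ωB97M-V/def2-TZVP//B3LYP-D3(BJ)/def2-SVP in the gas phase: the vinyl member, 1.1 kcal/mol, and the methyl member, 2.0 kcal/mol, and the ethyl member, 2.1 kcal/mol, about the same; the acetyl member, 6.7 kcal/mol. The calculation finds a range of 5.6 kcal/mol between the lowest and the highest value of the barrier in electronic energy above the separated molecules at ωB97M-V/def2-TZVP//B3LYP-D3(BJ)/def2-SVP in the gas phase in the series.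

Does anything else change from member to member along with the barrier? The reaction energy is the first place to look. In rising order of the reaction energy in electronic energy between the separate, relaxed molecules of the two sides at ωB97M-V/def2-TZVP//B3LYP-D3(BJ)/def2-SVP in the gas phase: the ethyl member, -85.9 kcal/mol, and the methyl member, -85.1 kcal/mol, about the same; the vinyl member, -82.3 kcal/mol; the acetyl member, -71.3 kcal/mol.

The next place to look is the two new bonds at the transition state. The charges are IAO charges and the bond orders are of Wiberg's kind, in the IAO basis, at B3LYP-D3(BJ)/def2-SVP. The transition state is early in all four members. Start with the bond that reaches C6, the carbon with the varied group. In rising order of the length of C6-C5 at the transition state: the methyl member, 2.46 Å, and the ethyl member, 2.49 Å, about the same; the acetyl member, 2.57 Å; the vinyl member, 2.62 Å. Now the bond at the methylene end. In rising order of the length of C9-C10 at the transition state: the acetyl member, 2.23 Å; the vinyl member, 2.31 Å; the methyl member, 2.48 Å, and the ethyl member, 2.51 Å, about the same.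

Each member can also be read on its own. In the alkyl pair, at the transition state of the methyl member, C6-C5 and C9-C10 are about equally far along, and C6-C5 and C9-C10 are about equally far along at the transition state of the ethyl member. The two members with a double bond in the group come next. C9-C10 at the transition state of the acetyl member, 2.23 Å, is shorter than C6-C5, 2.57 Å. C6-C5 at the transition state of the vinyl member, 2.62 Å, is longer than C9-C10, 2.31 Å.

Last come the charges on the carbons of the closing ring. C6 bears the varied group. In rising order of the charge on C6 at the transition state: the acetyl member, -0.20 e; the ethyl member, -0.13 e, and the vinyl member, -0.13 e, and the methyl member, -0.12 e, about the same. The methylene end C9 comes next. In rising order of the charge on C9 at the transition state: the ethyl member, -0.32 e, and the methyl member, -0.32 e, about the same; the vinyl member, -0.27 e; the acetyl member, -0.19 e. C5 is the alkyne carbon bonded to C6 in the product. In rising order of the charge on C5 at the transition state: the ethyl member, -0.09 e, and the methyl member, -0.09 e, and the vinyl member, -0.08 e, about the same; the acetyl member, -0.05 e.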